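`[N-:9]=[N+:1]=[O:8].C[C:3](C)=[CH:6]OC(F)(F)F`

Here is the reaction, with O8-C3 and N9-C6 as the bonds you have to make: `[N-:9]=[N+:1]=[O:8].C[C:3](C)=[CH:6]OC(F)(F)F>>C[C:3]1(C)[O:8][N:1]=[N:9][C@@H:6]1OC(F)(F)F`. As drawn, from left to right, this step is a 1,3-dipolar cycloaddition of nitrous oxide to an alkene. What gives way to make room for them? O8-N1 drops to a single bond, and C3-C6 drops to a single bond. Now, what is each molecule? On the left, nitrous oxide is a chain of three atoms, N9, N1 and O8, with a formal negative charge on N9 and a formal positive charge on N1. Its partner is an alkene, and C3 and C6 are the alkene carbons. What sits at those two carbons? C3 carries two methyl groups. C6 carries one hydrogen and a trifluoromethoxy group, attached through its oxygen. And on the right? You have one neutral molecule, built around a ring of five atoms that runs C3, O8, N1, N9, C6 and closes on C3. N1 and N9 share a double bond inside that ring, and C6 is a stereocentre, drawn with one configuration. One set of geometries, optimised at B3LYP-D3(BJ)/def2-SVP, serves both levels; by reaction energy is meant the difference between the separate, relaxed molecules of the two sides; the energies are electronic, in the gas phase. At M06-2X/def2-TZVP this step's reaction energy is -9.0 kcal/mol; at ωB97M-V/def2-TZVP it is -12.1 kcal/mol: a shift of -3.1 kcal/mol. Among the 284 steps counted for this class, the shift has a median of -2.3 kcal/mol, eight of ten from -2.9 kcal/mol to -1.8 kcal/mol; among those counted, this step lies under that span. Given a further step of the class, its reaction energy at M06-2X/def2-TZVP less 2.3 kcal/mol stands for the one at ωB97M-V/def2-TZVP, allowing 0.6 kcal/mol (how far that span reaches from its median); what the margin covers is the shift's spread among the counted steps, not the error of either level. On this step: -9.0 kcal/mol less 2.3 kcal/mol gives -11.3 kcal/mol, against -12.1 kcal/mol at ωB97M-V/def2-TZVP; the two values lie 0.8 kcal/mol apart, outside the margin; the rule aside, 3.1 kcal/mol separates the value at M06-2X/def2-TZVP from the value at ωB97M-V/def2-TZVP.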